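Start where nothing has changed yet, and ask only what the drawings allow. One partner is `CC[C:5](C)=[N+:7]=[N-:4]`, in which C5 carries a methyl and an ethyl group and is joined to N7, which in turn is joined to the terminal N4. As drawn, N7 bears the positive formal charge and N4 the negative one. The other partner is `CC[C:8]#[CH:2]`, an alkyne whose C2 carries a hydrogen and whose C8 carries an ethyl group. The product is `CC[C@@:5]1(C)[N:7]=[N:4][C:8](CC)=[CH:2]1`, a ring of five atoms.

What has to happen to get from one drawing to the other? C5-C2 forms and N4-C8 forms. C5-N7 drops to a single bond, and C2-C8 drops to a double bond. At the saddle point the reacting atoms form a ring of five atoms.

That list leaves several things open, and the drawings settle none of them. How many stages does the path have? Where on it does the transition state lie? How high is it? How far has each of the two new bonds come at a given place on the way?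

Before any answer counts, two conventions must be fixed. On the bonds, bond orders are Wiberg bond orders in the IAO basis. On the energies, energies are given in electronic energy at B3LYP-D3(BJ)/def2-SVP in the gas phase, unless something else is named, and a barrier is counted from the complex of the two partners.

Now the number of stages: in the calculation, the path has a single stage.

The next thing to know is where the four ends C5, C2, N4 and C8 stand near the reactant end of the stretch. There the optimised path shows that at 2% of the stretch of the path in which the bonds change the electronic energy at B3LYP-D3(BJ)/def2-SVP in the gas phase is 8.0 kcal/mol above the complex of the two partners, with C5-C2 at 2.57 Å (bond order 0.07), N4-C8 at 2.64 Å (0.06).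

Then the top has to be located. Along the computed path, the transition state comes at 29% of the stretch of the path in which the bonds change. What do the two contacts look like at that place, and what is the energy? The answer is that at 29% of the stretch of the path in which the bonds change the electronic energy at B3LYP-D3(BJ)/def2-SVP in the gas phase is 13.7 kcal/mol above the complex of the two partners, with C5-C2 at 2.24 Å (bond order 0.28), N4-C8 at 2.38 Å (0.22). As a verdict on its position, judged by how far the bond changes have come, the transition state is early.

Beyond the top, the thing to look at is again the pair of contacts, C5-C2 on the carbon side and N4-C8 on the nitrogen side, together with the energy. On the product side of the saddle point, at 49% of the stretch of the path in which the bonds change the electronic energy at B3LYP-D3(BJ)/def2-SVP in the gas phase is 6.7 kcal/mol above the complex of the two partners, with C5-C2 at 1.99 Å (bond order 0.60), N4-C8 at 2.18 Å (0.47).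

Where does each new bond pass the midpoint of its own change? For the carbon-carbon contact, C5-C2 reaches half of its change at 43% of the stretch of the path in which the bonds change. For the nitrogen-carbon contact, N4-C8 reaches half of its change at 54% of that stretch.

One question remains, the height of the climb, and a sceptic wants it from two levels side by side. The path's own level gives a barrier in electronic energy above the complex of the two partners at B3LYP-D3(BJ)/def2-SVP in the gas phase that comes to 13.7 kcal/mol. Single-point energies on the same geometries give a barrier in electronic energy above the complex of the two partners at ωB97M-V/def2-TZVP//B3LYP-D3(BJ)/def2-SVP in the gas phase that comes to 15.5 kcal/mol.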